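Let us write the step on the board: `O=c1o[cH:3][cH:6][cH:5][cH:2]1.c1coc([CH:8]=[CH2:1])c1>>O=C1O[C@@H:3]2[CH:6]=[CH:5][C@H:2]1[C@@H:8](c1ccco1)[CH2:1]2`.

The forecaster thought that the ring would act as the four-carbon part and that the vinyl group would act as the two-carbon part, both new bonds forming in a single step. The step drawn here, read from left to right, is a Diels-Alder reaction of a 2-pyrone with an alkene. Partner A is `O=c1[cH:2][cH:5][cH:6][cH:3]o1`, which bears C2, C3, C5 and C6, and partner B is `[CH2:1]=[CH:8]c1ccco1`, which bears C1 and C8.

Let us read the atoms off the drawing. In partner A, C2 sits beside the carbonyl carbon and C3 sits beside the ring oxygen. Partner B carries the furan ring on C8, and C1 is its methylene end. Two bonds must form, C2-C8 and C3-C1.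

Now we follow the forecaster along these atoms. The forecaster argued that partner A should be poor in electrons because its carbonyl group and ring oxygen would pull density from the ring ends. The forecaster reasoned that the furan ring would push density into the vinyl group, and that electrons would therefore flow from partner B into partner A. The forecaster expected this polarity to pair C1, the richest carbon of the vinyl group, with C3, the poorest site of the ring. The forecaster reasoned that C8 would trail because conjugation with the furan ring would stabilize it. A short C3-C1 and a long C2-C8 should therefore mark the saddle point. The forecaster argued that the match between the partners would lower the barrier relative to an unactivated pair. The forecaster judged the overall geometry to be central because one bond would be far along while the other would be barely begun.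

Now we turn to the calculation, and we fix our terms on the board: the setting, unless another is named: electronic energy, ωB97M-V/def2-TZVP//B3LYP-D3(BJ)/def2-SVP, the gas phase, with a barrier measured from the separated molecules.

How high is the climb? The calculation gives a barrier that comes to 19.7 kcal/mol above the separated molecules, in electronic energy at ωB97M-V/def2-TZVP//B3LYP-D3(BJ)/def2-SVP in the gas phase. The blind forecast of 20.0 kcal/mol for the barrier in electronic energy above the separated molecules at ωB97M-V/def2-TZVP//B3LYP-D3(BJ)/def2-SVP in the gas phase was 0.3 kcal/mol too high, which counts as a hit.

On the far side of the saddle point lies a reaction energy that comes to -27.8 kcal/mol between the separate, relaxed molecules of the two sides, in electronic energy at ωB97M-V/def2-TZVP//B3LYP-D3(BJ)/def2-SVP in the gas phase.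

Next we take the geometry of the saddle point, one new bond at a time. The optimised structure has a C2-C8 distance of 2.56 Å at the transition state. The forecast of 2.55 Å for C2-C8 was 0.01 Å too short, which counts as a hit.

The other new bond comes in with a C3-C1 distance of 1.96 Å. Regarding that distance, the forecast of 2.05 Å for C3-C1 was 0.09 Å too long, which counts as a hit.

The saddle point also carries a single imaginary frequency of 548i cm-1. In that motion, of the stretching of the two forming bonds in the imaginary mode, C3-C1 makes up 86%.

How far has each bond come? We need a common currency for that question: the bond orders are of Wiberg's kind, in the IAO basis and the charges are IAO charges, at B3LYP-D3(BJ)/def2-SVP.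

For the two new bonds we find C2-C8 with a bond order of 0.23 at the transition state and C3-C1 with a bond order of 0.52. Within partner A we have C5-C6 with a bond order of 1.47, C2-C5 with a bond order of 1.42 and C6-C3 with a bond order of 1.28. The vinyl bond of partner B stands at C8-C1 with a bond order of 1.39.

Let us put these on a common scale of progress. C2-C8 has made 25% of its change in bond order, and C3-C1 has made 53% of its change in bond order. The two forming bonds have made 39% of their change in bond order on average.

The blind forecast that the transition state would be central does not hold: this is an early transition state.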